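Reactant end, as drawn: two separate molecules with no bond between them. The reaction: `CS(=O)(=O)[N:3]=[N+:9]=[N-:1].C[C:2](CO)=[CH2:8]>>CS(=O)(=O)[N:3]1[N:9]=[N:1][CH2:8][C@@:2]1(C)CO`. As drawn, from left to right, this step is a 1,3-dipolar cycloaddition of an azide to an alkene.

One partner is the azide `CS(=O)(=O)[N:3]=[N+:9]=[N-:1]`, a chain of three nitrogens. N3 carries the sulfonyl group, N9 stands in the middle and N1 is the terminal nitrogen. N9 is drawn with a formal plus charge and N1 with a formal minus charge. The other partner is the alkene `[CH2:8]=[C:2](C)CO`. C8 is its methylene end, and C2 is the other carbon of the double bond, carrying the methyl group and the hydroxymethyl group.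

Now the bookkeeping. Two bonds form, N3-C2 and N1-C8. The pairing to remember: N3 goes to the substituted carbon C2, N1 goes to the methylene carbon C8. C2-C8 drops to a single bond, and so does N3-N9. The ring drawn in the product has five atoms: N3, N9, N1, C8 and C2. That ring carries no formal charges. C2 ends up bonded to N3, C8, the methyl group and the hydroxymethyl group. N9 gets no new partner. The sulfonyl group and the hydroxyl oxygen keep the bonds they have in the drawing.

Conventions for all the numbers from here on: the level is B3LYP-D3(BJ)/def2-SVP in the gas phase, the energies are given in electronic energy and a barrier is counted from the complex of the two partners, unless something else is named. Also, the charges are IAO charges and the bond orders are of Wiberg's kind, in the IAO basis.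

Where does the transition state lie? The transition state lies at 40% of the stretch of the path in which the bonds change. Look at N3-C2 and N1-C8 at that point. 40% into the stretch of the path in which the bonds change, the electronic energy at B3LYP-D3(BJ)/def2-SVP in the gas phase stands at 17.6 kcal/mol above the complex of the two partners; N3-C2 is 2.24 Å long (bond order 0.23), N1-C8 is 2.14 Å long (0.37).

How high is the climb? The calculation gives a 17.6 kcal/mol barrier at B3LYP-D3(BJ)/def2-SVP in the gas phase, in electronic energy, above the complex of the two partners. Right beside it stands a 22.7 kcal/mol barrier at ωB97M-V/def2-TZVP//B3LYP-D3(BJ)/def2-SVP in the gas phase, in electronic energy, above the complex of the two partners.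

Is this transition state early or late? Early or late is judged here by the bond orders: on average the two forming bonds have come 31% of their way at the transition state (early under 40%, late over 60%), which makes it early; the place on the way, in per cent of the stretch, is a second measure. The path runs in one stage.

And what do N3-C2 and N1-C8 look like at the close of the stretch? 100% into the stretch of the path in which the bonds change, the electronic energy at B3LYP-D3(BJ)/def2-SVP in the gas phase stands at 11.0 kcal/mol below the complex of the two partners; N3-C2 is 1.62 Å long (bond order 0.84), N1-C8 is 1.49 Å long (0.98). At 100% of that stretch the path is not yet at its end: the energy there lies 9.6 kcal/mol above the minimum at the product end of the path. The calculation gives a reaction energy of -20.6 kcal/mol at B3LYP-D3(BJ)/def2-SVP in the gas phase, in electronic energy, between the minima at the two ends of the path.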